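How much does the barrier of this step depend on the kind of calculation, and what do I allow for on a next step of its class?

Good question, and the drawing comes first: `CO[B:3](OC)[CH2:9]/[CH:5]=[CH:1]/C(C)=O>>CO[B:3](OC)[C@@H:1](C(C)=O)[CH:5]=[CH2:9]`. As drawn, from left to right, this step is a 1,3-borotropic shift of an allylboron compound.

Look at what sits on the reacting atoms of the reactant. Boron B3 carries two methoxy groups, and its third bond goes to C9. C9 is a methylene carbon with two hydrogens, and its other neighbour is C5. C5 bears one hydrogen and is joined by a double bond to C1, and that double bond is drawn trans. C1 bears one hydrogen and an acetyl group, whose carbonyl carbon is bonded directly to C1. So the reactant is a chain of three carbons, C9, C5 and C1, with boron at one end and the acetyl group at the other.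

Now take the bonds that change, one at a time. B3-C9 breaks. B3-C1 is the new bond, joining boron to the carbon that holds the acetyl group. C9-C5 rises to a double bond, and C5-C1 drops to a single bond. The two methoxy groups remain on B3, and the acetyl group remains on C1, so neither of them has a bond on this list. Boron has three neighbours in the reactant and three in the product.

What is new in the product is at the two ends of the chain. C1 now bears boron, the acetyl group, one hydrogen and C5, which makes it a stereocentre, drawn with one defined configuration. C9 is now a terminal methylene group, double-bonded to C5.

Barriers from the reactant at its lowest located minimum, in electronic energy, in the gas phase, on geometries optimised at B3LYP-D3(BJ)/def2-SVP. Between B3LYP/def2-SVP and B3LYP-D3(BJ)/def2-SVP this step's barrier moves by -2.0 kcal/mol: from 39.0 kcal/mol to 37.0 kcal/mol. The class's own record, 87 steps computed alike: a median move of -2.5 kcal/mol, eight of ten from -3.1 kcal/mol to -1.6 kcal/mol: this step lies inside that span. The barrier at B3LYP/def2-SVP with the class's median added came within 0.9 kcal/mol of the barrier at B3LYP-D3(BJ)/def2-SVP in eight of ten or more of these steps: allow for as much on a next step of the class. For this step too the sum came within the allowance: 36.5 kcal/mol, 0.5 kcal/mol from its barrier at B3LYP-D3(BJ)/def2-SVP; taken as it is, the barrier at B3LYP/def2-SVP misses that at B3LYP-D3(BJ)/def2-SVP by 2.0 kcal/mol; this step is itself among the 87 steps counted.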